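Which bonds have to be made and broken in `COc1ccc([C:3](=[CH2:9])[CH2:4][Se@@:1](C)=[O:8])cc1>>COc1ccc([C:3]([CH2:9][O:8][Se:1]C)=[CH2:4])cc1`, and what sits at the reacting atoms? The step drawn here, read from left to right, is a [2,3]-sigmatropic rearrangement of an allylic sulfoxide or selenoxide (the Mislow-Evans type). C9-O8 has to be made and C4-Se1 has to be broken. The reactant `[CH2:9]=[C:3]([CH2:4][Se@@:1](C)=[O:8])c1ccc(OC)cc1` is an allylic selenoxide. Its Se1 is a stereocentre as drawn and carries a methyl group, the oxygen O8 and the methylene carbon C4. C4 is joined to C3, and C3 bears a para-methoxyphenyl group and a double bond to the terminal methylene carbon C9. C3-C4 rises to a double bond, C9-C3 drops to a single bond and Se1-O8 drops to a single bond. At the saddle point, Se1, O8, C9, C3 and C4 form a ring of five atoms. The product `[CH2:4]=[C:3]([CH2:9][O:8][Se:1]C)c1ccc(OC)cc1` has O8 between C9 and Se1, and its Se1 is two-coordinate, bonded to O8 and the methyl group. In this product C4 is the terminal methylene carbon, and C9 is a methylene carbon bonded to C3 and O8. The level is B3LYP-D3(BJ)/def2-SVP throughout, and the kind of energy is electronic; every structure stays as optimised in the gas phase; a solvent model changes the energy alone; each barrier stands above the reactant at its lowest located minimum. This step's barrier stands at 10.2 kcal/mol in the gas phase and at 11.7 kcal/mol in a conductor-like polarizable continuum model of toluene: a change of +1.5 kcal/mol. Taking the 157 counted steps of the class together, the same change of medium shifts the barrier by +1.5 kcal/mol in the median, and by +1.0 kcal/mol to +1.8 kcal/mol in eight of ten; this step, itself counted, lies within that span. Should a further step of the class come up, add 1.5 kcal/mol to the value in the gas phase, and the result estimates that step's barrier in the conductor-like model of toluene, plus or minus 0.5 kcal/mol, the span's greatest distance from the median; the margin takes up the spread of the shift: how near a continuum model comes to a real solvent is another matter. For the step at hand, 10.2 kcal/mol plus 1.5 kcal/mol gives 11.7 kcal/mol, the very value computed in the conductor-like model of toluene, to the tenth; had nothing been added, 1.5 kcal/mol would lie between the two. B3LYP-D3(BJ)/def2-SVP puts this step's gas-phase barrier too low: on the same geometries ωB97M-V/def2-TZVP gives 18.4 kcal/mol.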